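`C=C[C:3]#[N+:6][O-:8].FC(F)(F)/[N:9]=[CH:7]/c1ccccc1>>C=C[C:3]1=[N:6][O:8][C@H:7](c2ccccc2)[N:9]1C(F)(F)F`

`C[C:3]#[N+:6][O-:8].FC(F)(F)/[N:9]=[CH:7]/c1ccccc1>>C[C:3]1=[N:6][O:8][C@H:7](c2ccccc2)[N:9]1C(F)(F)F`

Each of the two reactions drawn here, read from left to right, is a 1,3-dipolar cycloaddition of a nitrile oxide to an imine.

The imine is the same in the vinyl member and the methyl member: `FC(F)(F)/[N:9]=[CH:7]/c1ccccc1`. Its N9 carries a trifluoromethyl group, its C7 carries a phenyl ring and one hydrogen, and a double bond joins N9 to C7. The partner in each case is a nitrile oxide built on the chain C3, N6, O8, with a triple bond between C3 and N6, a single bond between N6 and O8, a formal plus charge on N6 and a formal minus charge on O8. The vinyl member starts from `C=CC#[N+][O-]`, the methyl member from `CC#[N+][O-]`.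

The bond changes are the same in both. Two bonds form: C3-N9 joins the nitrile oxide carbon to the imine nitrogen, and O8-C7 joins the oxygen to the imine carbon. C3-N6 drops to a double bond, and N9-C7 drops to a single bond.

The one group that is changed stands on C3: a vinyl group in the vinyl member, a methyl group in the methyl member. C3 gains a bond here, which puts the changed group directly on a reacting atom. The carbon-carbon double bond of the vinyl group is drawn unchanged in the product.

The products are `C=C[C:3]1=[N:6][O:8][C@H:7](c2ccccc2)[N:9]1C(F)(F)F` and `C[C:3]1=[N:6][O:8][C@H:7](c2ccccc2)[N:9]1C(F)(F)F`. Each holds a five-membered ring of C3, N6, O8, C7 and N9, with the formal charges gone and C7 now a stereocentre.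

Gaps of 1.0 kcal/mol or less are left uncalled; no structure is optimised anew for the other kind of energy: geometries and harmonic frequencies are those of B3LYP-D3(BJ)/def2-SVP; the zero of both barriers is the separated molecules; the numbers compared are barriers at B3LYP-D3(BJ)/def2-SVP in the gas phase; a free energy here means 298.15 K and an ideal gas at 1 atm for every molecule; from two separated molecules a barrier in free energy also counts the free motion that is lost when the two move as one at the saddle point, which the electronic energy leaves out.

The barriers in electronic energy are 7.2 kcal/mol for the vinyl member and 6.6 kcal/mol for the methyl member; at 0.6 kcal/mol apart the two are too close to call.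

In free energy the calculation gives 20.7 kcal/mol for the vinyl member and 19.1 kcal/mol for the methyl member: the methyl member has the lower barrier, by 1.6 kcal/mol.

The change from electronic energy to free energy moves the vinyl member's barrier by +13.5 kcal/mol and the methyl member's by +12.5 kcal/mol; the gap between the two, counted as the methyl member's barrier less the vinyl member's, changes from -0.6 kcal/mol to -1.6 kcal/mol, by 1.0 kcal/mol.

Taking the counted pairs of the class together, 70 pairs of 61 reactions, a single barrier moves by a median of 13.1 kcal/mol, the gap of a pair by a median of 0.8 kcal/mol, signs left aside; eight of ten gaps stay within 1.5 kcal/mol; taken over the 59 pairs whose gap is called in electronic energy: the same order in free energy in 46, the other order in none, too close to call in 13; the class's count takes in this pair too.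

If a further pair of this class is in question, take the gap in electronic energy as the estimate of the gap in free energy, usually to within 1.5 kcal/mol; against a gap's 0.8 kcal/mol, a barrier's own median move is 13.1 kcal/mol: twice as much or more; what is counted is what the change of the kind of energy does to a pair's gap, not the error of the harmonic treatment.

Worked on this pair: a move of 1.0 kcal/mol, within the allowance of 1.5 kcal/mol; the order of the two is too close to call in electronic energy and called in free energy, with the methyl member the lower.

How often such an estimate holds was counted on some computed cases of the class; for further cases it may hold less often.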